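`[Au+:2]<-1(<-[C:1]2N(C)C(=C(C)N2C)C)<-[C:7](#[C:3]1C)c1c([NH2:4])c(C(=[O:6])NNc2ccc(cc2)OC)c(F)cc1>>[Au:2]([C:7]1c2ccc(c(c2[NH2+:4][C:3]=1C)C(=[O:6])NNc1ccc(cc1)OC)F)<-[C:1]1N(C(C)=C(C)N1C)C`

Walk along the start from the methoxy end. The methoxy group sits on a benzene ring, and the ring carbon para to it carries a nitrogen bonded to a second nitrogen. That second nitrogen is bonded to a carbonyl carbon bearing O6. The carbonyl carbon sits on another benzene ring, whose neighbouring ring carbons carry fluorine on one side and the amino nitrogen N4, with its H4, on the other. The ring carbon beside the one holding N4 carries the alkyne carbon C7, which is triple-bonded to C3, and C3 bears a methyl group. Both alkyne carbons hold the metal, Au2, side-on. At the start Au2 holds a tetramethyl imidazolylidene carbene. Its ring carbon C1 lies between two nitrogens and is the atom bonded to Au2.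

What happens here is the attack of an ortho heteroatom on an aryl alkyne bound to gold. By the drawing, C3-N4 forms, and Au2-C3 breaks. A neural network potential named OrbMol v2 produced energies and structures. In the end structure, N4, C3, C7 and two ring carbons make a five-membered ring fused to the benzene ring, and Au2 sits on C7. This is one step of the cycle, from a complex taken as formed. Au2 keeps its carbene throughout the drawing. The complex is a cation with one charge, treated without a counterion.

How far apart are N4 and C3 in the transition state, and how firmly does Au2 still hold C3 there? At the saddle point C3-N4 is 2.29 Å, after the step 1.50 Å. At the saddle point Au2-C3 reads 2.68 Å; it is 2.23 Å before the step and 3.05 Å after the step. Where does the metal settle, and what becomes of the alkyne carbons? At the transition state Au2-C7 comes to 2.09 Å; it is 2.22 Å before the step and 2.05 Å after the step. The angle Au2-C7-C3 is 75° before the step, 104° in the transition state and 127° after the step. C7-C3 goes from 1.23 Å before the step to 1.26 Å in the transition state and to 1.34 Å after the step. Does the other side of the metal take part? Before the step Au2-C1 is 2.04 Å, at the saddle point 2.04 Å, after the step 2.06 Å. The angle C1-Au2-C7 is 177° at the saddle and 180° after the step. Does H4 stay near O6 while N4 attacks? H4···O6 is 1.8 Å before the step, 1.9 Å at the transition state and 2.2 Å after the step.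

What, then, does the step cost? OrbMol v2 imitates ωB97M-V/def2-TZVPD, and a small network taught at this level on similar steps corrected the electronic energies. The electronic energies hold no zero-point energy. Numbers mean gas-phase electronic energy, counted from the first minimum, where nothing else is named. The step requires a climb of 12.9 kcal/mol in electronic energy to the saddle point. The profile also holds 25.6 kcal/mol in electronic energy for the reverse step. The step ends 12.7 kcal/mol below its start in electronic energy. The step must clear a free energy barrier of 14.8 kcal/mol at 298 K and one atmosphere (Grimme's treatment of low modes). One starting conformer stands behind the barrier. In free energy at 298 K the end lies at -7.5 kcal/mol against the start. Thermal terms stem from the uncorrected potential.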